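The bonds to be made and broken stand in the reaction as drawn, `C[Si](C)(C)[C@@H:1]1[C:4](=O)[CH:2]=[C:5]1C(F)F>>C[Si](C)(C)/[CH:1]=[C:5](\C(F)F)[CH:2]=[C:4]=O`. C4-C1 breaks. C4-C2 and C5-C1 each rise to a double bond, and C2-C5 drops to a single bond. As drawn, from left to right, this step is an electrocyclic ring opening of a cyclobutenone to a vinylketene.

The drawn reactant holds a four-membered ring. Its members are C1, which carries the trimethylsilyl group and one hydrogen, the carbonyl carbon C4, then C2, and C5, which carries the difluoromethyl group. In the product the ring is gone: an open chain runs from C1 through C5 and C2 to C4, and the oxygen stays on C4, which holds two double bonds. Both substituents stay on their carbons.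

The saddle point of this step and the minima on both sides were optimised at B3LYP-D3(BJ)/def2-SVP, and each other level in this discussion is a single point on those geometries. How high is the barrier at each level, what does each change of level do to it, and where does the product lie relative to the reactant? In what follows, energies are given in electronic energy at B3LYP-D3(BJ)/def2-SVP in the gas phase, unless something else is named, and a barrier is counted from the reactant at its lowest located minimum.

Take the dispersion term of the geometry's own level to begin with: at B3LYP-D3(BJ)/def2-SVP, in electronic energy, the D3(BJ) dispersion term moves the barrier, counted from the reactant at its lowest located minimum, by 0.0 kcal/mol, which counts as about the same. The step from there to ωB97X-D/def2-TZVP brings in another functional and another basis set at once. Set against B3LYP-D3(BJ)/def2-SVP, ωB97X-D/def2-TZVP//B3LYP-D3(BJ)/def2-SVP raises the barrier, counted from the reactant at its lowest located minimum, by 3.9 kcal/mol, both in electronic energy in the gas phase.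

Now the barriers themselves, level by level: with the saddle point and the minima on both sides kept as optimised at B3LYP-D3(BJ)/def2-SVP, the barrier in electronic energy above the reactant at its lowest located minimum in the gas phase comes to 26.1 kcal/mol at B3LYP-D3(BJ)/def2-SVP, 26.1 kcal/mol at B3LYP/def2-SVP and 30.0 kcal/mol at ωB97X-D/def2-TZVP.

The remaining question concerns the two ends of the step, `C[Si](C)(C)[C@@H]1C(=O)C=C1C(F)F` and `C[Si](C)(C)/C=C(/C=C=O)C(F)F`. For this pair the calculation gives a -3.1 kcal/mol reaction energy in electronic energy between the separate, relaxed molecules of the two sides at B3LYP-D3(BJ)/def2-SVP in the gas phase. Next comes a -3.7 kcal/mol reaction energy in electronic energy between the separate, relaxed molecules of the two sides at B3LYP/def2-SVP//B3LYP-D3(BJ)/def2-SVP in the gas phase. The remaining value is a -1.0 kcal/mol reaction energy in electronic energy between the separate, relaxed molecules of the two sides at ωB97X-D/def2-TZVP//B3LYP-D3(BJ)/def2-SVP in the gas phase.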